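`[CH:3]#[CH:7].C1CC(O[BH:9]OC2CCC2)C1`

Two bonds have to be made, C3-B9 and C7-H9, and one has to be broken, B9-H9, in this drawing: `[CH:3]#[CH:7].C1CC(O[BH:9]OC2CCC2)C1>>C1CC(O[B:9](OC2CCC2)[CH:3]=[CH2:7])C1`. As drawn, from left to right, this step is a hydroboration of an alkyne by a free monomeric borane, boron and hydrogen adding to one side over four centres. On the left stand two molecules. One is acetylene, `[CH:3]#[CH:7]`: C3 and C7 are joined by a triple bond, and each carbon carries one hydrogen, so the two carbons are alike as drawn. The other is the borane `[BH:9](OC1CCC1)OC1CCC1`: B9 carries H9 and two oxygens, and each oxygen is bonded to a carbon of its own cyclobutane ring, a ring of four carbons. On the right stands one molecule, `[CH2:7]=[CH:3][B:9](OC1CCC1)OC1CCC1`, a boronic ester with a vinyl group on boron. B9 there is bonded to C3 and to the two oxygens, and it bears no hydrogen: H9 leaves B9 and passes to C7. C3 carries B9, C7 and its own hydrogen. C7 carries the former H9 and its own hydrogen, a methylene end. The link C3-C7 is drawn triple on the left and double on the right. One set of geometries, optimised at B3LYP-D3(BJ)/def2-SVP, serves both levels; all energies are electronic energies in the gas phase; reaction energies are differences between the separate, relaxed molecules of the two sides. This step's reaction energy reads -53.6 kcal/mol at B3LYP-D3(BJ)/def2-SVP and -49.4 kcal/mol at ωB97M-V/def2-TZVP: the reaction energy shifts by +4.2 kcal/mol. In this class, with 104 steps counted, the median shift is +3.6 kcal/mol and eight of ten fall between +2.8 kcal/mol and +4.4 kcal/mol; among those counted, this step lies inside that span. With a further step of this class in hand, the reaction energy at ωB97M-V/def2-TZVP is estimated as the one at B3LYP-D3(BJ)/def2-SVP plus 3.6 kcal/mol, with a margin of 0.8 kcal/mol (how far the span above reaches from its median); what the margin covers is the shift's spread among the counted steps, not the error of either level. This step by the rule: -53.6 kcal/mol plus 3.6 kcal/mol comes to -50.0 kcal/mol; at ωB97M-V/def2-TZVP the calculation gives -49.4 kcal/mol, a gap of 0.6 kcal/mol, inside the margin.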